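`c1ccc([C:1]#[N+:2][S-:8])cc1.COCC[C:7]#[CH:9]`

On one side of the drawn step, C1 carries a phenyl group and is joined through N2 to the terminal sulfur S8; on the other, C7 carries a two-carbon chain ending in a methoxy group, and C9 carries a single hydrogen: `c1ccc([C:1]#[N+:2][S-:8])cc1.COCC[C:7]#[CH:9]>>COCC[c:7]1[c:1](-c2ccccc2)[n:2][s:8][cH:9]1`. C1-C7 and S8-C9 are the two bonds that form. The product `COCCc1csnc1-c1ccccc1` holds a five-membered ring. The step drawn here, read from left to right, is a 1,3-dipolar cycloaddition of a nitrile sulfide to an alkyne.

From the structures one would expect the phenyl group on C1 to temper the dipole slightly. The forecaster judged the dipole fragile and high in energy, and it expected the ether oxygen to stay a spectator. It reasoned that small orbital gaps should keep the barrier down. It guessed that sulfur bonding to C9 would be the less favoured orientation, which should place the barrier a little above the minimum for this kind of dipole. The forecaster reasoned that two strong sigma bonds would replace two pi bonds. It expected the weak pi system of the dipole to be lost and the new ring to gain aromatic stabilization, and it concluded that the step should release a great deal of energy.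

Unless the sentence names something else, read every energy as electronic energy at ωB97M-V/def2-TZVP on geometries from B3LYP-D3(BJ)/def2-SVP in the gas phase and every barrier as measured from the separated molecules. Reaching the saddle point costs a 12.6 kcal/mol barrier in electronic energy above the separated molecules at ωB97M-V/def2-TZVP//B3LYP-D3(BJ)/def2-SVP in the gas phase. The blind forecast of 12.0 kcal/mol for the barrier in electronic energy above the separated molecules at ωB97M-V/def2-TZVP//B3LYP-D3(BJ)/def2-SVP in the gas phase was 0.6 kcal/mol too low, which counts as a hit.

Turning to the level of theory, with the saddle point and the minima on both sides kept as optimised at B3LYP-D3(BJ)/def2-SVP, the barrier in electronic energy above the separated molecules in the gas phase comes to 8.6 kcal/mol at B3LYP-D3(BJ)/def2-SVP, 19.7 kcal/mol at B3LYP/6-31G(d), 11.3 kcal/mol at B3LYP-D3(BJ)/def2-TZVP, 10.4 kcal/mol at PBE0-D3(BJ)/def2-TZVP and 12.6 kcal/mol at ωB97M-V/def2-TZVP. Set against the level that supplied the geometries, going from B3LYP-D3(BJ)/def2-SVP to B3LYP-D3(BJ)/def2-TZVP//B3LYP-D3(BJ)/def2-SVP, in electronic energy in the gas phase, raises the barrier, counted from the separated molecules, by 2.7 kcal/mol. The same reference serves for the remaining two: going from B3LYP-D3(BJ)/def2-SVP to PBE0-D3(BJ)/def2-TZVP//B3LYP-D3(BJ)/def2-SVP, in electronic energy in the gas phase, raises the barrier, counted from the separated molecules, by 1.8 kcal/mol, and going from B3LYP-D3(BJ)/def2-SVP to B3LYP/6-31G(d)//B3LYP-D3(BJ)/def2-SVP, in electronic energy in the gas phase, raises the barrier, counted from the separated molecules, by 11.1 kcal/mol.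

Solvent comes last, through two continuum models in each of two media. Here the barrier, counted from the separated molecules, rises by 2.2 kcal/mol on the way from the gas phase into a conductor-like polarizable continuum model of acetonitrile, at B3LYP-D3(BJ)/def2-SVP, in electronic energy, and the barrier, counted from the separated molecules, rises by 3.0 kcal/mol on the way from the gas phase into the SMD (solvation model based on density) continuum model of acetonitrile, at B3LYP-D3(BJ)/def2-SVP, in electronic energy. For the second medium, the barrier, counted from the separated molecules, rises by 1.2 kcal/mol on the way from the gas phase into a conductor-like polarizable continuum model of toluene, at B3LYP-D3(BJ)/def2-SVP, in electronic energy, and the barrier, counted from the separated molecules, rises by 2.9 kcal/mol on the way from the gas phase into the SMD (solvation model based on density) continuum model of toluene, at B3LYP-D3(BJ)/def2-SVP, in electronic energy.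

The step leads to a reaction energy of -77.8 kcal/mol in electronic energy between the minima at the two ends of the path at ωB97M-V/def2-TZVP//B3LYP-D3(BJ)/def2-SVP in the gas phase. The calculation also records a reaction energy of -69.0 kcal/mol in electronic energy between the minima at the two ends of the path at B3LYP-D3(BJ)/def2-SVP in the gas phase. The separated molecules give a reaction energy of -84.5 kcal/mol in electronic energy between the separate, relaxed molecules of the two sides at ωB97M-V/def2-TZVP//B3LYP-D3(BJ)/def2-SVP in the gas phase. The blind forecast of -68.0 kcal/mol for the reaction energy in electronic energy between the separate, relaxed molecules of the two sides at ωB97M-V/def2-TZVP//B3LYP-D3(BJ)/def2-SVP in the gas phase was 16.5 kcal/mol too high.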